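A: Start from the drawing: `CC(C)(C)/[N:3]=[CH:7]/[CH:2]=[N+:9]=[N-:6]>>CC(C)(C)[n:3]1[cH:7][cH:2][n:9][n:6]1`. The forecaster reasoned at first sight that N3, C7, C2, N9 and N6 would make up one conjugated chain with two end nitrogens ready to join.

B: What sits on that chain as drawn?

A: The tert-butyl group stands on N3, the imine nitrogen, and the diazo group stands on C2. C7 joins N3 to C2. On the product side the tert-butyl group is still on N3, and N3-N6 forms as the new bond. The product is a five-membered ring.

A: The step drawn here, read from left to right, is a ring closure of an alpha-diazoimine to a 1,2,3-triazole.

B: What did the forecaster make of the energy?

A: The forecaster judged the open form to be a high-energy, charge-separated diazo species. It reasoned that the closure would run strongly downhill toward the ring.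

B: And the cost of getting there?

A: The forecaster thought the real cost would be twisting the chain about C7-C2 and bringing the two ends together. The forecaster assumed that the lone pair of N3 would already point toward the diazo end, so no inversion at nitrogen would be needed. It expected a mild repulsion between the two nitrogen ends to keep the barrier from vanishing. It expected a small barrier.

B: And the look of the transition state?

A: The forecaster reasoned that a strongly downhill closure should reach its transition state early. It expected a chain still close to the open alpha-diazoimine, with N3-N6 still a long contact.

B: Now the calculation. What does the path look like?

A: The path has a single stage, and its saddle point has a single imaginary frequency of 168i cm-1.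

B: How high is it?

A: Barriers are counted from the reactant at its lowest located minimum; unless something else is named they are given in electronic energy, in the gas phase, at ωB97M-V/def2-TZVP//B3LYP-D3(BJ)/def2-SVP. The calculation arrives at a barrier in electronic energy above the reactant at its lowest located minimum at ωB97M-V/def2-TZVP//B3LYP-D3(BJ)/def2-SVP in the gas phase that comes to 8.5 kcal/mol. The blind forecast of 7.0 kcal/mol for the barrier in electronic energy above the reactant at its lowest located minimum at ωB97M-V/def2-TZVP//B3LYP-D3(BJ)/def2-SVP in the gas phase came out 1.5 kcal/mol too low, which counts as a hit.

B: And for the whole closure?

A: Here the calculation has a reaction energy in electronic energy between the separate, relaxed molecules of the two sides at ωB97M-V/def2-TZVP//B3LYP-D3(BJ)/def2-SVP in the gas phase that comes to -28.1 kcal/mol.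

B: What about the new bond at the saddle point?

A: The optimised structure has an N3-N6 distance of 2.32 Å at the transition state. The forecast of 2.15 Å for N3-N6 came out 0.17 Å too short.

B: And once the ring has closed?

A: Next comes an N3-N6 distance of 1.34 Å at the product end of the path.

B: What do the charges on the two ends show?

A: Bond orders are Wiberg bond orders in the IAO basis and charges are IAO charges, at B3LYP-D3(BJ)/def2-SVP. The imine end has -0.32 e on N3 at the reactant end of the path and -0.28 e on N3 at the transition state. The diazo end has -0.09 e on N6 at the reactant end of the path and -0.06 e on N6 at the transition state.

B: How far have the bonds come at the saddle point?

A: The new bond shows a bond order of 0.30 for N3-N6, and N3-N6 has covered 19% of the way to its product bond order. Along the chain stand a bond order of 1.18 for C7-C2, a bond order of 1.75 for N3-C7 and a bond order of 2.22 for N9-N6.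

B: Where does that put the transition state on the path?

A: The blind forecast that the transition state would be early holds: the transition state is early.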